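`CC[CH:9]=[N+:4]=[N-:5].CC[CH:6]=[S:2]`

Five atoms, C9, N4, N5, C6 and S2, make up the ring in which the bonds of this step change: `CC[CH:9]=[N+:4]=[N-:5].CC[CH:6]=[S:2]>>CC[C@@H:9]1[N:4]=[N:5][C@@H:6](CC)[S:2]1`. As drawn, from left to right, this step is a 1,3-dipolar cycloaddition of a diazo compound to a thiocarbonyl group. Partner A is `CC[CH:9]=[N+:4]=[N-:5]`, which bears N4, N5 and C9, and partner B is `CC[CH:6]=[S:2]`, which bears S2 and C6. In partner A, C9 bears an ethyl group and one hydrogen and is double-bonded to N4; N4 carries the formal positive charge, and N5, at the end of the chain, the formal negative charge. In partner B, C6 likewise bears an ethyl group and one hydrogen and is double-bonded to S2. The product is a ring in which S2 links C9 to C6, and N4 and N5 link them on the other side, with a double bond drawn between the two nitrogens. Two bonds must form, C9-S2 and N5-C6. C9-N4 drops to a single bond, and S2-C6 drops to a single bond. Several questions are open. Does one new bond run ahead of the other? Which partner gives electrons? What does it cost to bend each partner into shape?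

The optimised saddle point has 2.49 Å for C9-S2 and 2.29 Å for N5-C6 at the transition state. The path ends with C9-S2 at 1.85 Å at the product end of the path and N5-C6 at 1.47 Å. How far has each bond come? The bond orders are of Wiberg's kind, in the IAO basis and the charges are IAO charges, at B3LYP-D3(BJ)/def2-SVP. The new bonds show a bond order of 0.30 for C9-S2 at the transition state and a bond order of 0.30 for N5-C6. Inside the partners, the calculation has a bond order of 1.34 for C9-N4, a bond order of 1.59 for S2-C6 and a bond order of 2.27 for N4-N5. In terms of progress, C9-S2 has made 28% of its change in bond order, and N5-C6 has made 27% of its change in bond order. Along the path C9-S2 and N5-C6 change together, and along the path the bonds change in one stage. As for its place between reactants and product, this is an early transition state.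

Electrons come next. At the saddle point, partner A has given up 0.18 e of charge at the transition state, and partner B has taken up 0.18 e of charge at the transition state. Which pairing of frontier orbitals has the narrower gap? Here the gap from the HOMO of partner B to the LUMO of partner A at B3LYP-D3(BJ)/def2-SVP, 4.8 eV, is larger than the gap from the HOMO of partner A to the LUMO of partner B at B3LYP-D3(BJ)/def2-SVP, 3.6 eV.

How high is the barrier? The setting, unless another is named: enthalpy, ωB97M-V/def2-TZVP//B3LYP-D3(BJ)/def2-SVP, the gas phase, with a barrier measured from the separated molecules. The step has a barrier of 1.1 kcal/mol above the separated molecules, in enthalpy at ωB97M-V/def2-TZVP//B3LYP-D3(BJ)/def2-SVP in the gas phase. The same saddle point stands at a barrier of 4.3 kcal/mol above the complex of the two partners, in enthalpy at ωB97M-V/def2-TZVP//B3LYP-D3(BJ)/def2-SVP in the gas phase. What is paid for the bending of each partner? In the calculation, the electronic distortion energy of partner A at B3LYP-D3(BJ)/def2-SVP in the gas phase, 11.4 kcal/mol, is larger than that of partner B, 4.3 kcal/mol. Against this cost stands an electronic interaction energy of -18.6 kcal/mol between the two distorted partners at the transition state at B3LYP-D3(BJ)/def2-SVP in the gas phase. Where does the step end? The ring closes with a reaction energy of -39.0 kcal/mol between the separate, relaxed molecules of the two sides, in enthalpy at ωB97M-V/def2-TZVP//B3LYP-D3(BJ)/def2-SVP in the gas phase.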